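What happens to the barrier when the pentafluorophenyl group of this reaction is replaced by a 2-pyridyl group?

One thing differs between the two reactions: the ring on the methylene carbon of the alkyne. In one member that ring is pentafluorophenyl, in the other 2-pyridyl. The pentafluorophenyl member is drawn as `C[C:1](C)=[N+:5]=[N-:7].Fc1c(F)c(F)c(C[C:9]#[CH:6])c(F)c1F>>C[C:1]1(C)[N:5]=[N:7][C:9](Cc2c(F)c(F)c(F)c(F)c2F)=[CH:6]1`, and the 2-pyridyl member as `C[C:1](C)=[N+:5]=[N-:7].c1ccc(C[C:9]#[CH:6])nc1>>C[C:1]1(C)[N:5]=[N:7][C:9](Cc2ccccn2)=[CH:6]1`. Both start from the same partner, `C[C:1](C)=[N+:5]=[N-:7]`. Two bonds form, C1-C6 and N7-C9, and a ring of five atoms closes.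

Now find the change on the drawing. The varied ring stands on the methylene carbon, and that carbon stands on C9. The varied ring is therefore two bonds away from C9, an atom that gains a bond, and it is bonded to no reacting atom.

That leaves three questions. What does this change do to the barrier? How do the two transition states compare? Where does each reaction end?

Begin with the energies. Unless something else is named, an energy here is an electronic energy at ωB97M-V/def2-TZVP on geometries from B3LYP-D3(BJ)/def2-SVP in the gas phase and a barrier is counted from the separated molecules. For the barrier itself, from the pentafluorophenyl member to the 2-pyridyl member the barrier in electronic energy above the separated molecules at ωB97M-V/def2-TZVP//B3LYP-D3(BJ)/def2-SVP in the gas phase goes up by 1.9 kcal/mol, from 10.5 kcal/mol to 12.4 kcal/mol.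

Now the transition states. By bond order is meant the Wiberg bond order in the IAO basis, by charge the IAO charge, at B3LYP-D3(BJ)/def2-SVP. The transition state is early in both members. N7-C9 closes on C9, the alkyne carbon that carries the methylene group. How far has this new bond come? Then comes C1-C6, closing on the terminal carbon C6: how far has it come? What charge sits on C1, N7, C6 and C9, and how evenly do the two new bonds grow? Across these points, the two members are about the same in the mean share of their change in bond order that the two forming bonds have made, the charge on C1, the charge on N7, the charge on C6, the charge on C9 and the synchronicity, all at the transition state.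

With the ring closed, the members arrive at `CC1(C)C=C(Cc2c(F)c(F)c(F)c(F)c2F)N=N1` and `CC1(C)C=C(Cc2ccccn2)N=N1`. For these two end points, the reaction energy in electronic energy between the separate, relaxed molecules of the two sides at ωB97M-V/def2-TZVP//B3LYP-D3(BJ)/def2-SVP in the gas phase for the 2-pyridyl member, -60.6 kcal/mol, is higher than that for the pentafluorophenyl member, -62.1 kcal/mol.

To close, here are the two barriers again: the barrier in electronic energy above the separated molecules at B3LYP-D3(BJ)/def2-SVP in the gas phase for the 2-pyridyl member, 9.6 kcal/mol, is higher than that for the pentafluorophenyl member, 7.6 kcal/mol.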